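Start with what sits on the reacting atoms, as drawn: `COC(=O)O[c:4]1nc[cH:1][n:3][n:5]1.COCC[C:7]#[CH:2]>>COCC[c:7]1[cH:1]cn[c:4](OC(=O)OC)[cH:2]1.[N:3]#[N:5]`. In the triazine, C4 carries a methyl carbonate group through an oxygen atom, and its ring neighbours are N5 and an unlabelled ring nitrogen. C1 carries a hydrogen and is bonded to N3, and N3 is bonded to N5. In the alkyne, C2 is the terminal carbon with its hydrogen, and C7 carries a two-carbon chain that ends in a methoxy group.

As drawn, from left to right, this step is a Diels-Alder reaction of a triazine or pyridazine with an alkyne in which dinitrogen leaves in the same kinetic step. From the saddle point the path followed at this level leads down to the aromatic ring and dinitrogen and passes the bicyclic adduct's geometry without stopping at a minimum.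

Two carbon-carbon bonds form. C4-C2 joins the carbonate-bearing ring carbon to the terminal alkyne carbon, and C1-C7 joins the hydrogen-bearing ring carbon to the chain-bearing alkyne carbon. Two bonds break, C4-N5 and N3-C1, and these release the N5 and N3 pair from the ring as dinitrogen, drawn with a triple bond between the two atoms. C2-C7, drawn as a triple bond in the alkyne, is drawn as a ring bond on the other side of the arrow. The product is a pyridine, and its six-membered ring is new. In that ring C2, still with its hydrogen, stands between C4 and C7, which puts the carbonate group and the methoxyethyl chain on ring carbons one atom apart.

The geometries come from B3LYP-D3(BJ)/def2-SVP; the barriers, electronic energies in the gas phase, count from the separated molecules. At B3LYP-D3(BJ)/def2-SVP this step's barrier is 20.5 kcal/mol, at B3LYP-D3(BJ)/def2-TZVP 24.6 kcal/mol: a move by +4.1 kcal/mol. Computed alike, 296 steps of its class show a median move of +3.5 kcal/mol; eight of ten of those steps lie between +2.7 kcal/mol and +5.0 kcal/mol: this step lies inside that span. On a next step computed alike the B3LYP-D3(BJ)/def2-SVP barrier and the class's median together estimate the barrier that B3LYP-D3(BJ)/def2-TZVP would give, allowance 1.5 kcal/mol: in eight of ten cases or more a counted step stayed within the allowance. By themselves this step's two barriers differ by 4.1 kcal/mol; the median puts the sum at 24.0 kcal/mol, a distance of 0.6 kcal/mol: within the allowance. This step belongs to the 296 steps counted.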